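Question: for the cycloaddition `C[N-:7][N+:9]#[C:3]C(F)(F)F.C/[CH:5]=[CH:8]/CO>>C[N:7]1[N:9]=[C:3](C(F)(F)F)[C@H:5](C)[C@H:8]1CO`, how high is the barrier, and what does that number depend on?

Start with the groups on the reacting atoms. In `C[N-:7][N+:9]#[C:3]C(F)(F)F` a trifluoromethyl group sits on C3 and a methyl group on N7, which carries the formal negative charge. In `C/[CH:5]=[CH:8]/CO` a methyl group sits on C5 and a hydroxymethyl group on C8. C3-C5 forms and N7-C8 forms, C3-N9 drops from a triple to a double bond, and C5-C8 drops to a single bond. The product `C[C@H]1C(C(F)(F)F)=NN(C)[C@@H]1CO` holds a ring of five atoms.

The forecaster reasoned that the dipole is a reactive species of high energy, so that the barrier should be moderate for its class. It reasoned that an alkene with a group on each carbon should push the barrier up against a terminal one. For the reaction energy the forecaster argued that two pi bonds are traded for two sigma bonds, that the charge separation of the dipole is discharged, and that an unstressed ring results. A strong release of energy was therefore expected.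

Now a convention is needed: energies are given in electronic energy at ωB97M-V/def2-TZVP//B3LYP-D3(BJ)/def2-SVP in the gas phase, unless something else is named, and a barrier is counted from the separated molecules. The saddle point then stands for a 4.6 kcal/mol barrier in electronic energy above the separated molecules at ωB97M-V/def2-TZVP//B3LYP-D3(BJ)/def2-SVP in the gas phase. On the height of this climb, the blind forecast of 13.0 kcal/mol for the barrier in electronic energy above the separated molecules at ωB97M-V/def2-TZVP//B3LYP-D3(BJ)/def2-SVP in the gas phase was 8.4 kcal/mol too high. The product side gives a reaction energy in electronic energy between the separate, relaxed molecules of the two sides at ωB97M-V/def2-TZVP//B3LYP-D3(BJ)/def2-SVP in the gas phase that comes to -77.9 kcal/mol. The blind forecast of -46.0 kcal/mol for the reaction energy in electronic energy between the separate, relaxed molecules of the two sides at ωB97M-V/def2-TZVP//B3LYP-D3(BJ)/def2-SVP in the gas phase was 31.9 kcal/mol too high.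

Next, the kind of energy. With the vibrational ground level included, the calculation yields a 5.6 kcal/mol barrier in electronic energy with zero-point energy above the separated molecules at ωB97M-V/def2-TZVP//B3LYP-D3(BJ)/def2-SVP in the gas phase. The enthalpy of activation is the enthalpy difference between the transition state and the chosen starting point, that is, the electronic energy with zero-point and thermal terms added. For this step, going from electronic energy to enthalpy at B3LYP-D3(BJ)/def2-SVP in the gas phase moves the barrier, counted from the separated molecules, by 0.5 kcal/mol, which counts as about the same. The same saddle point corresponds to a 5.1 kcal/mol barrier in enthalpy above the separated molecules at ωB97M-V/def2-TZVP//B3LYP-D3(BJ)/def2-SVP in the gas phase. As for the free energy, going from electronic energy to free energy (harmonic, 1 atm) at B3LYP-D3(BJ)/def2-SVP in the gas phase raises the barrier, counted from the separated molecules, by 15.0 kcal/mol. That leaves a 19.6 kcal/mol barrier in free energy (harmonic, 1 atm) above the separated molecules at ωB97M-V/def2-TZVP//B3LYP-D3(BJ)/def2-SVP in the gas phase. Treating the low modes differently gives a 19.7 kcal/mol barrier in free energy (low modes after Grimme, 1 atm) above the separated molecules at ωB97M-V/def2-TZVP//B3LYP-D3(BJ)/def2-SVP in the gas phase. Changing the standard state gives a 17.7 kcal/mol barrier in free energy (harmonic, 1 M) above the separated molecules at ωB97M-V/def2-TZVP//B3LYP-D3(BJ)/def2-SVP in the gas phase.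

Finally, the starting point of the count. The two partners form a complex, and from it the calculation finds an 11.1 kcal/mol barrier in electronic energy above the complex of the two partners at ωB97M-V/def2-TZVP//B3LYP-D3(BJ)/def2-SVP in the gas phase. In free energy the same zero gives a 14.0 kcal/mol barrier in free energy (harmonic, 1 M) above the complex of the two partners at ωB97M-V/def2-TZVP//B3LYP-D3(BJ)/def2-SVP in the gas phase. At the level of the geometry, counted from the complex of the two partners the barrier in electronic energy at B3LYP-D3(BJ)/def2-SVP in the gas phase is 10.2 kcal/mol higher than counted from the separated molecules. One caution: in a basis of this size each partner borrows the other's basis functions once the two are close, which lowers the complex and the transition state by a few kcal/mol against the separated molecules (basis-set superposition).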